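In `CC[S@:2](=O)[O:3][CH2:7][C:5]#[C:9]C1CCC1>>CC[S:2](=O)(=[O:3])[C:9](C1CCC1)=[C:5]=[CH2:7]`, C9-S2 has to form and C7-O3 has to break. As drawn, from left to right, this step is a [2,3] rearrangement of a propargyl sulfinate to an allenyl sulfone.

What else differs between the two structures? In the reactant, S2 is bonded to the ethyl group, to an oxygen drawn double and to O3. O3 carries the methylene carbon C7, and C7 is joined to C5. The triple bond runs from C5 to C9, and C9 bears the cyclobutyl ring. In the product, S2 holds C9 as well as the ethyl group and both oxygens. O3-S2 rises to a double bond, and C5-C7 rises to a double bond. C9-C5, drawn triple in the reactant, is drawn double in the product, so the chain of C9, C5 and C7 ends up as an allene.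

At which level was the path between these structures located? The saddle point and the minima on both sides were optimised at B3LYP-D3(BJ)/def2-SVP. At the saddle point, the reacting atoms S2, O3, C7, C5 and C9 form a ring of five atoms. The two further levels, B3LYP/6-31G(d) and ωB97X-D/def2-TZVP, are single points on those geometries.

How large is the shift in the barrier at each of these two levels, and what height does each level give? Both questions need a common footing for the energies. Energies are given in electronic energy at B3LYP-D3(BJ)/def2-SVP in the gas phase and a barrier is counted from the reactant at its lowest located minimum, unless something else is named.

What does a single point at B3LYP/6-31G(d) do to the barrier? Set against B3LYP-D3(BJ)/def2-SVP, B3LYP/6-31G(d)//B3LYP-D3(BJ)/def2-SVP moves the barrier, counted from the reactant at its lowest located minimum, by 0.9 kcal/mol: the two values count as about the same; both barriers are in electronic energy in the gas phase.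

And a single point at ωB97X-D/def2-TZVP? Set against B3LYP-D3(BJ)/def2-SVP, ωB97X-D/def2-TZVP//B3LYP-D3(BJ)/def2-SVP moves the barrier, counted from the reactant at its lowest located minimum, by 0.7 kcal/mol: the two values count as about the same; both barriers are in electronic energy in the gas phase.

How high is the barrier itself, then, level by level? With the saddle point and the minima on both sides kept as optimised at B3LYP-D3(BJ)/def2-SVP, the barrier in electronic energy above the reactant at its lowest located minimum in the gas phase comes to 33.6 kcal/mol at B3LYP-D3(BJ)/def2-SVP, 34.5 kcal/mol at B3LYP/6-31G(d) and 34.3 kcal/mol at ωB97X-D/def2-TZVP.

The reaction energy is still open: where does the product lie against the reactant at each level? The geometry's own level yields a 0.0 kcal/mol reaction energy at B3LYP-D3(BJ)/def2-SVP in the gas phase, in electronic energy, between the reactant and the product, each at its lowest located minimum. For the first single point, the calculation has a -1.1 kcal/mol reaction energy at B3LYP/6-31G(d)//B3LYP-D3(BJ)/def2-SVP in the gas phase, in electronic energy, between the reactant and the product, each at its lowest located minimum. The second single point brings a -14.1 kcal/mol reaction energy at ωB97X-D/def2-TZVP//B3LYP-D3(BJ)/def2-SVP in the gas phase, in electronic energy, between the reactant and the product, each at its lowest located minimum.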